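`CC(C)C[C@H:8]1[CH:6]=[CH:2][CH2:5][S:3]1(=O)=O>>CC(C)C/[CH:8]=[CH:6]/[CH:2]=[CH2:5].O=[S:3]=O`

`CC(C)(C)[C@@H:8]1[CH:6]=[CH:2][CH2:5][S:3]1(=O)=O>>CC(C)(C)/[CH:8]=[CH:6]/[CH:2]=[CH2:5].O=[S:3]=O`

The pair shown is made of two reactions of a single class: each time, from left to right as drawn, a cheletropic loss of sulfur dioxide from a 3-sulfolene to a diene.

The single change between the two structures is one group: an isobutyl group in the isobutyl member, a tert-butyl group in the tert-butyl member. In each member the left-hand side holds one molecule, a five-membered ring of four carbons and one sulfur, and the sulfur carries two oxygens. The right-hand side holds two molecules, an open-chain diene and sulfur dioxide. For both members, C8-S3 breaks and C5-S3 breaks, and S3 stands with its two oxygens in the sulfur dioxide of the right-hand side. In the diene, C8-C6 rises to a double bond, C2-C5 rises to a double bond, and C6-C2 drops to a single bond. The changed group sits directly on C8 on both sides. On the left-hand side C8 is the ring carbon bonded to S3, and on the right-hand side it is a diene carbon, with C5 as the methylene at the far end of the chain. In the isobutyl member a methylene carbon joins the group to C8, with the branching at the next carbon along. In the tert-butyl member the branching carbon itself is bonded to C8.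

Structures are not part of the comparison: reactants and products are those optimised at B3LYP-D3(BJ)/def2-SVP for both levels; for both members the reaction energy is taken between the separate, relaxed molecules of the two sides, right-hand side less left-hand side; what is compared throughout is the electronic reaction energy in the gas phase; two reaction energies within 1.0 kcal/mol of each other are too close to call; otherwise the more negative one is named as the lower.

Taken at B3LYP/def2-SVP, the reaction energy is -0.6 kcal/mol in the isobutyl member's case and -1.7 kcal/mol in the tert-butyl member's, so that the tert-butyl member lies 1.1 kcal/mol lower.

At B3LYP-D3(BJ)/def2-SVP, 9.2 kcal/mol is computed as the reaction energy of the isobutyl member, 8.7 kcal/mol as that of the tert-butyl member: a difference of 0.5 kcal/mol, too close to call.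

Run the tert-butyl member's reaction forwards and the isobutyl member's backwards, on paper: the energy of that exchange is the tert-butyl member's reaction energy less the isobutyl member's.

The isobutyl member's reaction energy shifts by +9.8 kcal/mol between B3LYP/def2-SVP and B3LYP-D3(BJ)/def2-SVP; the tert-butyl member's shifts by +10.4 kcal/mol; that takes the difference from -1.1 kcal/mol to -0.5 kcal/mol: a change of 0.6 kcal/mol.

In this class, where 438 pairs of 294 reactions are counted, a pair's difference changes by a median of 0.4 kcal/mol, against 7.8 kcal/mol for a reaction energy alone, both as sizes; in eight pairs out of ten the change is 1.1 kcal/mol or less; ranking is possible at B3LYP/def2-SVP for 334 pairs: at B3LYP-D3(BJ)/def2-SVP the ranking comes out the same in 312, opposite in none, too close to call in 22; the pairs counted for the class include this pair.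

For one more pair from the class, take the difference as it stands at B3LYP/def2-SVP and use that value at B3LYP-D3(BJ)/def2-SVP: eight pairs out of ten stay within 1.1 kcal/mol; the ranking is kept in 312 of 334 ranked pairs; one reaction energy alone shifts by 7.8 kcal/mol in the median, at least double the 0.4 kcal/mol of a difference; the 1.1 kcal/mol reflects how the differences scatter, not how accurate either level is.

In this pair the difference changes by 0.6 kcal/mol, within the rule's 1.1 kcal/mol; the tert-butyl member lies lower at B3LYP/def2-SVP, while at B3LYP-D3(BJ)/def2-SVP no lower member can be named.

How often such an estimate holds was counted on some computed cases of the class; for further cases it may hold less often.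

B3LYP-D3(BJ)/def2-SVP puts the reaction energies too low: on the same geometries ωB97M-V/def2-TZVP gives +17.1 kcal/mol for the isobutyl member and +16.0 kcal/mol for the tert-butyl member.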